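The case under discussion is this structure: `CC(C)S(=O)(=O)NC[C@@H]1CC(c2c[c:5]([F:8])[c:7](-[c:9]3[c:2]([C:4]#N)ccc[cH:3]3)[cH:6]c2)=NO1`. OrbMol v2 (a neural network potential) produced both geometries and energies. The walk begins at the isopropyl group at the far end of the drawing. Its central carbon is bonded to the sulfur of a sulfonyl group, and that sulfur carries a nitrogen. The nitrogen holds a methylene linker, which leads to a stereocentre in a dihydroisoxazole ring, the ring carbon bonded to the ring oxygen. Across that ring, the carbon double-bonded to the ring nitrogen carries a fluorinated benzene ring. Para to this attachment stands C7, and C7 is bonded to C9 of a second benzene ring. The heterocycle and its sulfonamide arm therefore lie out along the line of the moving bond, away from the place where the rings meet. No bond forms or breaks: this is a turn around the bond that joins two aromatic rings, through the flat form. Attention turns to the atoms flanking C9-C7. Next to the axis, C2 bears a cyano group, C3 bears a hydrogen, C5 bears a fluorine and C6 bears a hydrogen. The labels complete the picture: the cyano carbon C4 is bonded to C2, H6 to C6, H3 to C3 and F8 to C5. Start and end carry one drawing, and it leaves several matters open. What angle separates the ring planes at each end of the motion? Which neighbours meet as the rings turn, and how far apart do their atoms stand at the crossing? Does the bond C9-C7 stretch, and does the angle at C9 open? What does the crossing cost in energy, and do the two ends differ? The potential stands in for ωB97M-V in def2-TZVPD. The shape comes first. The angle between the two ring planes goes from about 55° in the form it leaves to 0° in the transition state and to about 55° in the form it reaches. The dihedral angle C2-C9-C7-C5 is 180° in the transition state. Going through the plane brings C2 past C6 and C3 past C5. Where C2 passes C6, C4···H6 closes to 2.11 Å in the transition state. Where C3 passes C5, H3···F8 closes to 1.95 Å at the transition state. C9-C7 goes from 1.48 Å through 1.50 Å in the transition structure to 1.48 Å. At the transition state the angle C3-C9-C7 comes to 121°; it is 120° in the form it leaves and 120° in the form it reaches. The energies complete the account. The scale is gas-phase electronic energy, from the first minimum. The rings cross a saddle point 7.9 kcal/mol above the start. The path started from one initial conformer. The end lies at 0.0 kcal/mol against the start, which counts as level. The other sense of rotation remains a separate case. The passage with C2 facing C5 was not computed.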